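Question: which bonds change in the step `COC[C@@H:5]1[CH2:9][CH:8]=[N:6]1>>COC/[CH:5]=[N:6]/[CH:8]=[CH2:9]`, what sits at its reacting atoms, and what barrier does the calculation give for it?

The one bond that has to be broken is C9-C5, and what has to be made is double-bond order on pairs of atoms already joined: C9-C8 rises to a double bond and N6-C5 rises to a double bond, while C8-N6 drops to a single bond. As drawn, from left to right, this step is a four-electron ring opening of a 1-azetine.

The reactant `COC[C@@H:5]1[CH2:9][CH:8]=[N:6]1` is a four-membered ring of three carbons and one nitrogen, with the ring atoms in the order C5, C9, C8, N6. Its one ring double bond joins C8 to N6, so the nitrogen is an imine nitrogen, bonded to C5 on one side and to C8 on the other and bearing no hydrogen. C8 carries one hydrogen. C9 is the ring methylene, with two hydrogens, and it lies between C8 and C5. C5 is the stereocentre of the ring: it bears one hydrogen and, outside the ring, a methoxymethyl group, whose methylene carbon is joined to C5 and whose oxygen carries the methyl. That side chain has no bond on the list of changes. It stands at C5, one end of the bond that breaks, while C9 at the other end bears hydrogens alone.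

The product `[CH2:9]=[CH:8]/[N:6]=[CH:5]/COC` is an open chain, and the stereocentre at C5 is gone. C5 is now an imine carbon with one hydrogen and the methoxymethyl group, the N6-C5 double bond is drawn E, and N6 bears a vinyl group made of C8 and the terminal methylene C9.

Electronic energies in the gas phase, barriers from the reactant at its lowest located minimum; both levels on geometries from B3LYP-D3(BJ)/def2-SVP. Between B3LYP/def2-SVP and B3LYP-D3(BJ)/def2-SVP this step's barrier moves by 0.0 kcal/mol: from 33.0 kcal/mol to 33.0 kcal/mol. Of its class 328 steps are computed alike: for them that move has a median of -0.3 kcal/mol, and eight of ten lie between -1.3 kcal/mol and +0.3 kcal/mol: this step lies inside that span. Between B3LYP/def2-SVP and B3LYP-D3(BJ)/def2-SVP the class's median move is small, -0.3 kcal/mol: on a next step of this class computed alike it is the allowance that counts: 1.0 kcal/mol around the barrier at B3LYP/def2-SVP with the median added, as in eight of ten or more of these steps. Tried on this step: 32.7 kcal/mol expected, 33.0 kcal/mol found at B3LYP-D3(BJ)/def2-SVP: off by 0.3 kcal/mol, inside the allowance.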